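I start with what is drawn. One partner is `[O:8]=[CH:2]O`. Its carbon C2 carries a hydrogen and a hydroxyl group, and it is doubly bonded to O8. The other partner is `[H]/[N:6]=[C:1](/C)N`. Its carbon C1 carries a methyl group and an amino group, and it is doubly bonded to N6, which bears one hydrogen. The product is `C[C@]1(N)N[C@H](O)O1`, a ring of four atoms.

Now the bonds. N6-C2 forms. C1-O8 forms. C2-O8 drops to a single bond. C1-N6 drops to a single bond. Nothing is cut loose, so two double bonds become the four sides of a ring.

What would one expect from the structures alone? The forecaster reasoned that a square closure of this kind should avoid a symmetric course and run by the opposite charges of the partners. It thought that the lone pair on N6 should be the attacking site and that C2, set between two oxygens, should be the site attacked. The forecaster pictured O8 taking up negative charge from that attack, while C1 was expected to turn positive with help from its amino group. O8 would then collapse onto C1. The forecaster concluded that the path should pass one saddle point yet run in two stages. It expected contacts in the complex of the partners to be given up and the small ring to be costly, so the transition state should be late. The barrier was expected to be high.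

Before I walk the path I fix my conventions. For energies, what follows is electronic energy at B3LYP-D3(BJ)/def2-SVP in the gas phase wherever nothing else is named, with each barrier counted from the complex of the two partners. For the bonds, the bond orders are of Wiberg's kind, in the IAO basis and the charges are IAO charges.

I begin at the reactant end and look at the two distances across the future ring. The calculation gives a snapshot there: 1% into the stretch of the path in which the bonds change, the electronic energy at B3LYP-D3(BJ)/def2-SVP in the gas phase stands at 10.3 kcal/mol above the complex of the two partners; N6-C2 is 2.25 Å long (bond order 0.11), C1-O8 is 2.71 Å long (0.00).

Next I want the top. Where does it lie? In the calculation, the transition state comes at 58% of the stretch of the path in which the bonds change. On its character: the blind forecast that the transition state would be late does not hold: judged by how far the bond changes have come, the transition state is central.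

How high is the top? The calculation gives a barrier of 39.7 kcal/mol in electronic energy above the complex of the two partners at B3LYP-D3(BJ)/def2-SVP in the gas phase. Beside it stands a barrier of 38.3 kcal/mol in electronic energy above the complex of the two partners at ωB97M-V/def2-TZVP//B3LYP-D3(BJ)/def2-SVP in the gas phase. On the height: the blind forecast of 40.0 kcal/mol for the barrier in electronic energy above the complex of the two partners at B3LYP-D3(BJ)/def2-SVP in the gas phase came out 0.3 kcal/mol too high, which counts as a hit.

Now I move past the top and look at the oxygen side of the ring. In the calculation, 77% into the stretch of the path in which the bonds change, the electronic energy at B3LYP-D3(BJ)/def2-SVP in the gas phase stands at 35.3 kcal/mol above the complex of the two partners; N6-C2 is 1.48 Å long (bond order 0.94), C1-O8 is 1.87 Å long (0.51).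

Do the two new bonds move as a pair or in turn? The calculation places a mark for each: N6-C2 reaches half of its change at 39% of the stretch of the path in which the bonds change, and C1-O8 reaches half of its change at 71% of that stretch. On the sequence: the blind forecast that N6-C2 would change before C1-O8 along the path holds: along the path N6-C2 changes before C1-O8.

One question is left, the number of stages. On the shape of the path: the forecast that the path would run in two stages does not hold: the path has a single stage.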